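`CS/[CH:5]=[CH:2]/[CH:3]=[CH2:7].O=C1OC[CH:8]=[CH:4]1`

Two new bonds have to be made: C7-C4 forms and C5-C8 forms. No bond is broken outright. In the diene `CS/[CH:5]=[CH:2]/[CH:3]=[CH2:7]`, C7-C3 drops to a single bond and C2-C5 drops to a single bond, while C3-C2 rises to a double bond. In the lactone `O=C1OC[CH:8]=[CH:4]1`, C4-C8 drops to a single bond. C5 carries the methylthio group, and C4 stands next to the carbonyl carbon of the lactone ring. The product is `CS[C@H]1C=CC[C@@H]2C(=O)OC[C@H]12`.

What shape does the saddle point have? The reacting atoms C7, C3, C2, C5, C8 and C4 form a ring of six atoms there, and the approach is exo. The saddle point and the minima on both sides were optimised at B3LYP-D3(BJ)/def2-SVP in the gas phase; each further level is a single point on those structures.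

How high is the barrier, and how does its value depend on the level that is named with it? A convention comes before any answer: unless something else is named, an energy here is an electronic energy at B3LYP-D3(BJ)/def2-SVP in the gas phase, and a barrier is counted from the separated molecules.

What does the dispersion term do to this barrier? In the calculation, at B3LYP-D3(BJ)/def2-SVP, in electronic energy, the D3(BJ) dispersion term lowers the barrier, counted from the separated molecules, by 11.9 kcal/mol.

What does a change to the Minnesota level do? Here, set against B3LYP-D3(BJ)/def2-SVP, M06-2X/6-31G(d)//B3LYP-D3(BJ)/def2-SVP raises the barrier, counted from the separated molecules, by 2.2 kcal/mol, both in electronic energy in the gas phase.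

Next come the two range-separated levels that differ in basis set. For the one with the Pople basis, set against B3LYP-D3(BJ)/def2-SVP, ωB97X-D/6-311+G(d,p)//B3LYP-D3(BJ)/def2-SVP raises the barrier, counted from the separated molecules, by 6.2 kcal/mol, both in electronic energy in the gas phase. For the one with the triple-zeta basis, set against B3LYP-D3(BJ)/def2-SVP, ωB97X-D/def2-TZVP//B3LYP-D3(BJ)/def2-SVP raises the barrier, counted from the separated molecules, by 8.5 kcal/mol, both in electronic energy in the gas phase.

And the remaining level? For it, set against B3LYP-D3(BJ)/def2-SVP, ωB97M-V/def2-TZVP//B3LYP-D3(BJ)/def2-SVP raises the barrier, counted from the separated molecules, by 6.7 kcal/mol, both in electronic energy in the gas phase.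

Which barriers stand beside these shifts? The geometry's own level yields a barrier in electronic energy above the separated molecules at B3LYP-D3(BJ)/def2-SVP in the gas phase that comes to 12.9 kcal/mol. With the dispersion term left out, the computed value is a barrier in electronic energy above the separated molecules at B3LYP/def2-SVP//B3LYP-D3(BJ)/def2-SVP in the gas phase that comes to 24.8 kcal/mol. The Minnesota single point has a barrier in electronic energy above the separated molecules at M06-2X/6-31G(d)//B3LYP-D3(BJ)/def2-SVP in the gas phase that comes to 15.1 kcal/mol. The Pople-basis single point comes out as a barrier in electronic energy above the separated molecules at ωB97X-D/6-311+G(d,p)//B3LYP-D3(BJ)/def2-SVP in the gas phase that comes to 19.1 kcal/mol. Its triple-zeta counterpart shows a barrier in electronic energy above the separated molecules at ωB97X-D/def2-TZVP//B3LYP-D3(BJ)/def2-SVP in the gas phase that comes to 21.4 kcal/mol. The remaining single point returns a barrier in electronic energy above the separated molecules at ωB97M-V/def2-TZVP//B3LYP-D3(BJ)/def2-SVP in the gas phase that comes to 19.6 kcal/mol.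

What does the step release once both bonds are made? The optimised structures have a reaction energy of -42.5 kcal/mol in electronic energy between the separate, relaxed molecules of the two sides at B3LYP-D3(BJ)/def2-SVP in the gas phase. The same structures, taken with the dispersion term left out, have a reaction energy of -31.7 kcal/mol in electronic energy between the separate, relaxed molecules of the two sides at B3LYP/def2-SVP//B3LYP-D3(BJ)/def2-SVP in the gas phase. The Minnesota single points leave a reaction energy of -47.7 kcal/mol in electronic energy between the separate, relaxed molecules of the two sides at M06-2X/6-31G(d)//B3LYP-D3(BJ)/def2-SVP in the gas phase. Then comes a reaction energy of -44.5 kcal/mol in electronic energy between the separate, relaxed molecules of the two sides at ωB97X-D/6-311+G(d,p)//B3LYP-D3(BJ)/def2-SVP in the gas phase. Beside it stands a reaction energy of -41.2 kcal/mol in electronic energy between the separate, relaxed molecules of the two sides at ωB97X-D/def2-TZVP//B3LYP-D3(BJ)/def2-SVP in the gas phase. The series closes with a reaction energy of -43.0 kcal/mol in electronic energy between the separate, relaxed molecules of the two sides at ωB97M-V/def2-TZVP//B3LYP-D3(BJ)/def2-SVP in the gas phase.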